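In the case under discussion, `Fc1cccc([N:7]=[N+:1]=[N-:6])c1.CC(=O)O[CH:8]=[CH2:3]>>CC(=O)O[C@H:8]1[N:6]=[N:1][N:7](c2cccc(F)c2)[CH2:3]1`, the groups around the reacting atoms can be read directly from the drawing. N7, the azide nitrogen bonded to the benzene ring, carries a fluorophenyl group, with the fluorine meta to N7. N6, at the other terminus of the azide chain, carries no substituent. N1 stands between the two, with the formal positive charge on N1 and the formal negative charge on N6. On the alkene, C8 carries the oxygen of the acetate group and one hydrogen, while C3 is a methylene end with two hydrogens.

The step drawn here, read from left to right, is a 1,3-dipolar cycloaddition of an azide to an alkene.

The product as drawn contains a ring of five atoms, three nitrogens and two carbons. The new bonds are N7-C3 and N6-C8: the methylene end joins the nitrogen that bears the fluorophenyl group, and the carbon that bears the acetate group joins the unsubstituted nitrogen terminus. C3-C8 drops to a single bond, and N7-N1 drops to a single bond. The link between N6 and N1 is drawn double on both sides. The formal charges of the azide are absent from the product as drawn, and C8 has become a stereocentre, with the acetate oxygen, a hydrogen, N6 and C3 around it. The fluorophenyl group stays on N7 and the acetate group stays on C8.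

The path between these structures is a matter for the calculation. Unless something else is named, barriers are counted from the complex of the two partners and given in electronic energy, in the gas phase, at B3LYP-D3(BJ)/def2-SVP. The charges are IAO charges and the bond orders are of Wiberg's kind, in the IAO basis.

Starting from the reactant end, the pairs to look at are N7 with C3 and N6 with C8: at 25% of the stretch of the path in which the bonds change, the electronic energy at B3LYP-D3(BJ)/def2-SVP in the gas phase is 17.2 kcal/mol above the complex of the two partners, with N7-C3 at 2.31 Å (bond order 0.15), N6-C8 at 2.35 Å (0.15). Where does the transition state lie? 44% of the stretch of the path in which the bonds change lies before the transition state. At the transition state the two forming bonds stand, on average, at 36% of their change in bond order; under 40% counts as early and over 60% as late, so it is early; the per cent of the stretch measures something else, the place on the way. How high does it stand? The calculation gives a 20.6 kcal/mol barrier above the complex of the two partners, in electronic energy at B3LYP-D3(BJ)/def2-SVP in the gas phase. Beside it stands a 24.0 kcal/mol barrier above the complex of the two partners, in electronic energy at ωB97M-V/def2-TZVP//B3LYP-D3(BJ)/def2-SVP in the gas phase.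

Do N6-C8 and N7-C3 change together or one after the other? Along the path N6-C8 and N7-C3 change together. Along the path the bonds change in one stage. Taking each bond separately, N6-C8 reaches half of its change at 54% of the stretch of the path in which the bonds change, and N7-C3 reaches half of its change at 55% of that stretch.

Now the same four atoms, N7, C3, N6 and C8, stand in view: at 97% of the stretch of the path in which the bonds change, the electronic energy at B3LYP-D3(BJ)/def2-SVP in the gas phase is 12.2 kcal/mol below the complex of the two partners, with N7-C3 at 1.59 Å (bond order 0.90), N6-C8 at 1.58 Å (0.92). The point at 97% of that stretch is not the path's end: its energy stands 10.1 kcal/mol above the minimum at the product end of the path. The calculation puts the whole step at a reaction energy of -22.3 kcal/mol between the minima at the two ends of the path, in electronic energy at B3LYP-D3(BJ)/def2-SVP in the gas phase.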